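`[H]/[O+]=[N:7]/[N:3]([NH-:1])[CH:2](C)[CH3:4]`

Start with the ring in which everything happens. Five atoms make it up: N1, N3, C2, C4 and H4. In the starting material `[H]/[O+]=[N:7]/[N:3]([NH-:1])[CH:2](C)[CH3:4]` the amide-type nitrogen N1 carries a formal negative charge and is bonded to N3. N3 holds the isopropyl carbon C2, and C2 holds the methyl carbon C4 with its hydrogen H4. N3 is also tied to N7, which is drawn with a double bond to a protonated, formally positive oxygen. Closing the loop from H4 back to N1 gives the five-membered ring of the transition state.

The products are propene, `[CH2:4]=[CH:2]C`, and the small nitrogen chain `[NH2:1]/[N:3]=[N:7]/O`. Reading one side against the other gives the bookkeeping. N1-H4 forms. C4-H4 breaks. C2-N3 breaks, and that cuts the carbon piece free of the nitrogen piece. C2-C4 rises to a double bond, and so the alkene appears. In the drawing, the double bond in the nitrogen chain ends up between N7 and N3, and the bond from N7 to oxygen drops to a single bond.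

That leaves three questions for a chemist who wants to know what this elimination is like. How high is the climb? Where on the way does the top lie? And does the hydrogen leave C4 and reach N1 in one movement with the parting of C2 and N3, or is there a resting place in between?

Two conventions are needed for the walk along the path. For the energies, energies are given in electronic energy at B3LYP-D3(BJ)/def2-SVP in the gas phase, unless something else is named, and a barrier is counted from the minimum at the reactant end of the path. For the bonding, the charges are IAO charges and the bond orders are of Wiberg's kind, in the IAO basis.

On the question of a resting place, the calculation finds that the path has a single stage.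

The place to look in the middle of the stretch is the hydrogen between its two partners, and the gap between C2 and N3. The calculation finds that at 50% of the stretch of the path in which the bonds change the electronic energy at B3LYP-D3(BJ)/def2-SVP in the gas phase is 30.5 kcal/mol above the minimum at the reactant end of the path, with N1-H4 at 1.54 Å (bond order 0.23), C4-H4 at 1.17 Å (0.67), C2-N3 at 2.05 Å (0.46).

Where is the top from there? According to the calculation, the transition state comes at 57% of the stretch of the path in which the bonds change, and judged by how far the bond changes have come, the transition state is central. For the hydrogen and its two partners, at the transition state, C4-H4 and N1-H4 are about equally far along.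

Now the height. The calculation gives a 32.8 kcal/mol barrier in electronic energy above the minimum at the reactant end of the path at B3LYP-D3(BJ)/def2-SVP in the gas phase. With the second method on the same geometries it gives a 37.1 kcal/mol barrier in electronic energy above the minimum at the reactant end of the path at ωB97M-V/def2-TZVP//B3LYP-D3(BJ)/def2-SVP in the gas phase.

What remains is the product end, where the thing to check is how the alkene and the nitrogen chain stand to each other and where H4 has settled. The calculation finds that at 98% of the stretch of the path in which the bonds change the electronic energy at B3LYP-D3(BJ)/def2-SVP in the gas phase is 13.4 kcal/mol above the minimum at the reactant end of the path, with N1-H4 at 1.02 Å (bond order 0.85), C4-H4 at 2.05 Å (0.05), C2-N3 at 2.32 Å (0.07).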